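`CS(=O)(=O)[N:2]=[N+:6]=[N-:4].C[C:7]#[C:3]c1ncco1`

Five atoms make up the ring I have to follow: N2, N6 and N4 from one partner, C3 and C7 from the other. I write the reaction down as drawn: `CS(=O)(=O)[N:2]=[N+:6]=[N-:4].C[C:7]#[C:3]c1ncco1>>CS(=O)(=O)[n:2]1[n:6][n:4][c:3](-c2ncco2)[c:7]1C`. As drawn, from left to right, this step is a 1,3-dipolar cycloaddition of an azide to an alkyne.

I start with the left side. In `CS(=O)(=O)[N:2]=[N+:6]=[N-:4]` the chain of three nitrogens runs N2, N6, N4. N2 carries the methylsulfonyl group. N6 stands in the middle with the formal positive charge. N4 is the terminal atom with the formal negative charge. In `C[C:7]#[C:3]c1ncco1` C7 and C3 share the triple bond. C7 carries a methyl group. C3 carries the oxazole ring, joined through the carbon between its oxygen and its nitrogen.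

Now the right side: `CS(=O)(=O)[n:2]1[n:6][n:4][c:3](-c2ncco2)[c:7]1C`. Two bonds form, N2-C7 and N4-C3. That puts N2, with its methylsulfonyl group, on the carbon with the methyl group. It puts N4 on the carbon with the oxazole ring. I walk round the new ring: N2, N6, N4, C3, C7, and back to N2. No atom is lost, and nothing breaks as drawn. I also mark N2-N6, N6-N4 and C7-C3, which stay in the new ring as ring bonds.

I fix my terms now. The setting, unless another is named: electronic energy, B3LYP-D3(BJ)/def2-SVP, the gas phase, with a barrier measured from the complex of the two partners. Bond orders are Wiberg bond orders in the IAO basis.

The path runs in one stage. Where does the transition state lie? The transition state lies at 29% of the stretch of the path in which the bonds change. How high does it stand? The calculation gives a barrier of 21.5 kcal/mol above the complex of the two partners, in electronic energy at B3LYP-D3(BJ)/def2-SVP in the gas phase. Next to it I set a barrier of 24.9 kcal/mol above the complex of the two partners, in electronic energy at ωB97M-V/def2-TZVP//B3LYP-D3(BJ)/def2-SVP in the gas phase. How far have the bond changes come at the transition state? Judged by how far the bond changes have come at the transition state, 21% on average (under 40% early, over 60% late), the transition state is early; the per cent of the stretch says where it lies on the way, which is another measure.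

I move on along the path. What do N2-C7 and N4-C3 look like beyond the transition state? 50% of the way along the stretch of the path in which the bonds change, the electronic energy at B3LYP-D3(BJ)/def2-SVP in the gas phase lies 15.7 kcal/mol above the complex of the two partners; N2-C7 measures 2.05 Å (bond order 0.48), N4-C3 measures 1.88 Å (0.62).

I keep my eye on N2 and C7, and on N4 and C3. Where do N2-C7 and N4-C3 stand at my next stop? 99% of the way along that stretch, the energy lies at -37.5 kcal/mol; N2-C7 measures 1.45 Å (bond order 1.16), N4-C3 measures 1.40 Å (1.23).

From the point at 99% of that stretch the energy has 24.3 kcal/mol yet to fall to the minimum at the product end of the path. I note a reaction energy that comes to -61.8 kcal/mol between the minima at the two ends of the path, in electronic energy at B3LYP-D3(BJ)/def2-SVP in the gas phase.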